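`C/[C:2](C1CC1)=[S+:9]\[O-:3].N#C[C:6]#[C:8]C#N`

Two new bonds have to be made here, C2-C6 and O3-C8, and the step we want to think through stands on the board as `C/[C:2](C1CC1)=[S+:9]\[O-:3].N#C[C:6]#[C:8]C#N>>C[C@:2]1(C2CC2)[S:9][O:3][C:8](C#N)=[C:6]1C#N`.

Let us read the left side slowly. C2 carries a methyl group and a cyclopropyl group and is doubly bonded to S9. S9 holds the formal positive charge and is joined to O3, which holds the formal negative charge. In the other molecule, `N#C[C:6]#[C:8]C#N`, C6 and C8 share a triple bond, and each of these two atoms carries a cyano group.

Now the right side. C2 is bonded to C6 and O3 is bonded to C8, so a five-membered ring closes through C2, S9, O3, C8 and C6. C2-S9 drops to a single bond, and C6-C8, triple on the left, is drawn as a double bond in the ring. S9 and O3 stay joined. The methyl and cyclopropyl groups stay on C2, and the two cyano groups stay on C6 and C8.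

The step drawn here, read from left to right, is a 1,3-dipolar cycloaddition of a sulfine (a thiocarbonyl oxide) to an alkyne.

We have three things to settle on this board. How high is the climb from the complex of the two partners? Where along the path does the transition state lie? And do C2-C6 and O3-C8 change together or one after the other?

We need our terms written down. The bond orders are of Wiberg's kind, in the IAO basis and the charges are IAO charges. Barriers are counted from the complex of the two partners; unless something else is named they are given in electronic energy, in the gas phase, at B3LYP-D3(BJ)/def2-SVP.

Let us keep our eyes on the two distances that matter to us and see where the atoms stand at our opening point. At 2% of the stretch of the path in which the bonds change the electronic energy at B3LYP-D3(BJ)/def2-SVP in the gas phase is 7.0 kcal/mol above the complex of the two partners, with C2-C6 at 2.91 Å (bond order 0.04), O3-C8 at 2.35 Å (0.10).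

Now we look for the top of the climb. The transition state lies at 37% of the stretch of the path in which the bonds change. Judged by how far the bond changes have come, the transition state is early.

How high is that saddle point? In the calculation it carries a 15.1 kcal/mol barrier in electronic energy above the complex of the two partners at B3LYP-D3(BJ)/def2-SVP in the gas phase. Beside it stands a 20.6 kcal/mol barrier in electronic energy above the complex of the two partners at ωB97M-V/def2-TZVP//B3LYP-D3(BJ)/def2-SVP in the gas phase.

That leaves our third question, on the two new bonds. Along the path the bonds change in one stage. Which of the two has come further at the saddle point? At the transition state, C2-C6 is less advanced than O3-C8. We can also place each of them on the path by its own progress: O3-C8 reaches half of its change at 40% of the stretch of the path in which the bonds change, and C2-C6 reaches half of its change at 62% of that stretch.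

Next we look again at the same two distances, at a point beyond the saddle point. At 76% of the stretch of the path in which the bonds change the electronic energy at B3LYP-D3(BJ)/def2-SVP in the gas phase is 6.2 kcal/mol below the complex of the two partners, with C2-C6 at 2.05 Å (bond order 0.67), O3-C8 at 1.40 Å (0.99). At 76% of that stretch the path is not yet at its end: the energy there lies 43.0 kcal/mol above the minimum at the product end of the path. The calculation finds a reaction energy in electronic energy between the minima at the two ends of the path at B3LYP-D3(BJ)/def2-SVP in the gas phase that comes to -49.2 kcal/mol. The def2-SVP basis is too small for the bonds of oxidised sulfur. This step's reaction energy is better taken from ωB97M-V/def2-TZVP, which on the same geometries gives -47.0 kcal/mol.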